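The nitrone `C/[N+:6]([O-:1])=[CH:2]/c1ccccc1Cl` carries a methyl group on N6, and its carbon C2 bears a hydrogen and a benzene ring with a chlorine on the ring position next to the point of attachment. The three atoms O1, N6 and C2 make up the dipole, with N6 in the middle, the formal positive charge on N6 and the formal negative charge on O1. The other partner, `C[C:4]1=[CH:8]C1`, is a three-membered ring that holds a double bond. On that double bond, C4 bears a methyl group and C8 a hydrogen, and both are joined to the methylene carbon of the ring.

The step as drawn is `C/[N+:6]([O-:1])=[CH:2]/c1ccccc1Cl.C[C:4]1=[CH:8]C1>>C[N:6]1[O:1][C@:4]2(C)C[C@@H:8]2[C@@H:2]1c1ccccc1Cl`.

As drawn, from left to right, this step is a 1,3-dipolar cycloaddition of a nitrone to an alkene.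

The group on the reacting carbon of the ring sits under the dipole's middle atom, and the ring that holds the reacting double bond points away from that atom.

Two bonds form in this step. C2-C8 joins the carbon that bears the chlorinated benzene ring to the ring carbon that bears hydrogen, and O1-C4 joins the oxygen to the carbon that bears the methyl group. C2-N6 drops to a single bond, and C8-C4 drops to a single bond as well. The ring that closes holds O1, N6, C2, C8 and C4, and the product as drawn has stereocentres at C2, C4 and C8.

For what follows, the level is B3LYP-D3(BJ)/def2-SVP in the gas phase, the energies are given in electronic energy and a barrier is counted from the complex of the two partners, unless something else is named. Bond orders are Wiberg bond orders in the IAO basis and charges are IAO charges.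

Three things are open here: the place of the transition state on the path, its height, and the progress of the forming bonds. The atoms to watch are C2 and C8 on one side, O1 and C4 on the other.

Once 24% of the stretch of the path in which the bonds change lies behind, the electronic energy at B3LYP-D3(BJ)/def2-SVP in the gas phase has come to 10.6 kcal/mol above the complex of the two partners; C2-C8 measures 2.50 Å (bond order 0.14), O1-C4 measures 2.34 Å (0.14).

Where does the transition state lie? The transition state lies at 39% of the stretch of the path in which the bonds change.

How high does it stand? The calculation gives a barrier that comes to 12.4 kcal/mol above the complex of the two partners, in electronic energy at B3LYP-D3(BJ)/def2-SVP in the gas phase. Beside it stands a barrier that comes to 14.7 kcal/mol above the complex of the two partners, in electronic energy at ωB97M-V/def2-TZVP//B3LYP-D3(BJ)/def2-SVP in the gas phase.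

How far have the two forming bonds come at the transition state? Early or late is judged here by the bond orders: on average the two forming bonds have come 29% of their way at the transition state (early under 40%, late over 60%), which makes it early; the place on the way, in per cent of the stretch, is a second measure. The path runs in one stage.

Then the same four atoms, C2, C8, O1 and C4, are the ones to read again.

Once 76% of the stretch of the path in which the bonds change lies behind, the electronic energy at B3LYP-D3(BJ)/def2-SVP in the gas phase has come to 6.3 kcal/mol below the complex of the two partners; C2-C8 measures 1.87 Å (bond order 0.76), O1-C4 measures 1.79 Å (0.69).

The path goes on beyond the point at 76% of that stretch: the energy there is still 33.0 kcal/mol above the minimum at the product end of the path. For the step as a whole, the calculation arrives at a reaction energy that comes to -39.3 kcal/mol between the minima at the two ends of the path, in electronic energy at B3LYP-D3(BJ)/def2-SVP in the gas phase. With the geometries unchanged, a better level, ωB97M-V/def2-TZVP, gives this step a reaction energy of -48.7 kcal/mol.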